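A: The bonds in question can be read off this drawing: `c1cocc1CC[C@H]1[C:5](CCCC1=C)C.COC(=O)[CH:3]=[CH2:2]>>C1(CCC[C@@:5]([C@@H]1CCc1ccoc1)([CH2:2][CH:3]C(=O)OC)C)=C`. C5-C2 forms, and C2-C3 falls to a single bond.

B: Does any drawn bond break?

A: None. The substrate has a six-membered ring. C5 is a ring carbon drawn as a radical, and it bears a methyl group. Next to it stands the ring carbon with the chain to the furan. The ring's outer methylene and the furan are drawn the same on both sides.

B: And the methyl acrylate?

A: C2 is its unsubstituted methylene end, and C3 bears the ester group. In the product, C3 carries the unpaired electron.

B: So how should we class the step?

A: The drawing shows an addition of a carbon radical to an alkene that carries an acceptor group.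

B: How far apart are C5 and C2 in the transition structure, and what has happened to the alkene bond there?

A: The optimised structure has a C5-C2 distance of 2.29 Å at the saddle, beside C2-C3 at 1.36 Å in the transition state.

B: What does C2-C3 measure in the two minima?

A: The calculation finds C2-C3 measuring 1.32 Å at the reactant end, and a C2-C3 distance of 1.48 Å in the path's last minimum. The new bond shows C5-C2 measuring 1.56 Å at the end of the path.

B: How high is the climb to that transition state?

A: For the energies, gas-phase electronic energy is meant, counted from the complex of both partners. The origin of both energies and geometries is OrbMol v2, a neural network potential. This step has a barrier of 5.2 kcal/mol. The barrier counts from a single conformer and arrangement of the partners, and a lower one is not ruled out.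

B: And where does the step finish?

A: Its balance is a -20.0 kcal/mol reaction energy from the first minimum to the last. The potential approximates ωB97M-V with def2-TZVPD.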